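In `[CH3:6][OH:1]`, C6 carries the hydroxyl oxygen O1 and three hydrogens, H6 among them, and O1 carries H1. In `C[C@@H]([CH:9]=[O:5])OC(C)(C)C`, C9 is an aldehyde carbon: it bears the carbonyl oxygen O5, one hydrogen and a neighbouring carbon that holds a methyl group and a tert-butoxy group. Drawn with labels, the reaction is `[CH3:6][OH:1].C[C@H](OC(C)(C)C)[CH:9]=[O:5]>>[CH2:6]=[O:1].C[C@H](OC(C)(C)C)[CH2:9][OH:5]`. The step drawn here, read from left to right, is an uncatalysed transfer of two hydrogens from an alcohol to a carbonyl group. H6 moves from C6 to C9, and H1 moves from O1 to O5. H6-C9 and H1-O5 form, while H6-C6 and O1-H1 break; C6-O1 rises to a double bond and C9-O5 drops to a single bond. C6 ends up in `C=O`, C9 in `C[C@@H](CO)OC(C)(C)C`.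

The forecaster reasoned that the four bond changes would share a single ring of atoms, and it expected one stage with no intermediate. The forecaster reasoned that H6 would leave a carbon only weakly activated by a neutral hydroxyl group, and that no metal or acid would polarize the carbonyl group. The forecaster concluded that the barrier would be high, and it judged that the step would be somewhat uphill. A high barrier on such a step should give a central transition state. The forecaster reasoned that O1-H1 would change before H6-C9. Motion of H1 between the two oxygens should be soft, whereas H6 would have to wait for the carbonyl group to become a good acceptor.

In the calculation, the level is B3LYP-D3(BJ)/def2-SVP in the gas phase, the energies are given in electronic energy and a barrier is counted from the complex of the two partners, unless something else is named. The charges are IAO charges and the bond orders are of Wiberg's kind, in the IAO basis. For H6 and H1, the point at 2% of the stretch of the path in which the bonds change has an electronic energy at B3LYP-D3(BJ)/def2-SVP in the gas phase of 15.0 kcal/mol above the complex of the two partners, with 1.87 Å for H6-C9 (bond order 0.06), 1.62 Å for H1-O5 (0.11), 1.11 Å for H6-C6 (0.89), 0.98 Å for O1-H1 (0.76).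

Where does the transition state lie? The transition state is reached at 44% of the stretch of the path in which the bonds change. The saddle point stands at a 38.2 kcal/mol barrier at ωB97M-V/def2-TZVP//B3LYP-D3(BJ)/def2-SVP in the gas phase, in electronic energy, above the complex of the two partners. The path's own profile has a 33.6 kcal/mol barrier at B3LYP-D3(BJ)/def2-SVP in the gas phase, in electronic energy, above the complex of the two partners. The blind forecast of 38.0 kcal/mol for the barrier in electronic energy above the complex of the two partners at B3LYP-D3(BJ)/def2-SVP in the gas phase turned out 4.4 kcal/mol too high. The blind forecast that the transition state would be central holds: the four forming and breaking bonds have made 50% of their change in bond order at the transition state, on average: by that measure (under 40% early, over 60% late) it is central; where it lies on the way, in per cent of the stretch, is another measure. At the transition state, H6-C9, H1-O5, H6-C6 and O1-H1 are about equally far along. For the sequence, the blind forecast that O1-H1 would change before H6-C9 along the path stays open: the calculation does not settle it. In its overall shape, the forecast that the path would run in one stage holds: the path runs in one stage.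

Back at H6 and H1, the point at 99% of the stretch of the path in which the bonds change has an electronic energy at B3LYP-D3(BJ)/def2-SVP in the gas phase of 16.0 kcal/mol above the complex of the two partners, with 1.11 Å for H6-C9 (bond order 0.88), 0.98 Å for H1-O5 (0.79), 1.94 Å for H6-C6 (0.05), 1.72 Å for O1-H1 (0.08). At 99% of that stretch the path is not yet at its end: the energy there lies 8.4 kcal/mol above the minimum at the product end of the path. The calculation gives a reaction energy of 7.6 kcal/mol at B3LYP-D3(BJ)/def2-SVP in the gas phase, in electronic energy, between the minima at the two ends of the path.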